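What can be read off the drawings before any energy is known? The diene `[CH2:1]=[CH:5][C:7](=[CH2:2])Cl` carries its chlorine on C7, an inner carbon, and the two ends C1 and C2 are plain methylene groups. In the quinone `O=C1[CH:8]=[CH:9]C(=O)C(F)=C1` each of C8 and C9 bears one hydrogen and sits next to a carbonyl carbon, while the fluorine stands on the other double bond of the ring. Two bonds form, C1-C8 and C2-C9. C1-C5, C7-C2 and C8-C9 each drop to a single bond, and C5-C7 rises to a double bond. The reacting atoms form a ring of six atoms at the transition state, and its shape is exo.

How high should the saddle point lie? The forecaster reasoned that two conjugated carbonyl groups would make the quinone a reactive partner. It thought that the chlorine would slow the diene slightly. The exo approach was expected to cost somewhat more than the endo one. For the reaction energy, the forecaster reasoned that two pi bonds would be traded for two sigma bonds, and it thought that lost conjugation would temper the release.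

A number means nothing until its convention is fixed: energies are given in electronic energy at ωB97M-V/def2-TZVP//B3LYP-D3(BJ)/def2-SVP in the gas phase, unless something else is named, and a barrier is counted from the separated molecules. For the saddle point the calculation finds a barrier of 16.2 kcal/mol in electronic energy above the separated molecules at ωB97M-V/def2-TZVP//B3LYP-D3(BJ)/def2-SVP in the gas phase. On that height, the blind forecast of 17.0 kcal/mol for the barrier in electronic energy above the separated molecules at ωB97M-V/def2-TZVP//B3LYP-D3(BJ)/def2-SVP in the gas phase came out 0.8 kcal/mol too high, which counts as a hit. The blind forecast of -27.0 kcal/mol for the reaction energy in electronic energy between the separate, relaxed molecules of the two sides at ωB97M-V/def2-TZVP//B3LYP-D3(BJ)/def2-SVP in the gas phase came out 18.9 kcal/mol too high.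

Which other figures describe the same saddle point? Zero-point energy is the vibrational energy that a molecule keeps even in its lowest vibrational state. Once it is counted, going from electronic energy to electronic energy with zero-point energy at B3LYP-D3(BJ)/def2-SVP in the gas phase raises the barrier, counted from the separated molecules, by 1.5 kcal/mol. As for the thermal terms, going from electronic energy to enthalpy at B3LYP-D3(BJ)/def2-SVP in the gas phase moves the barrier, counted from the separated molecules, by 0.9 kcal/mol, which counts as about the same. What does the free energy say? The same structure then shows a barrier of 31.0 kcal/mol in free energy (harmonic, 1 atm) above the separated molecules at ωB97M-V/def2-TZVP//B3LYP-D3(BJ)/def2-SVP in the gas phase. With the low modes treated differently, the result is a barrier of 31.7 kcal/mol in free energy (low modes after Grimme, 1 atm) above the separated molecules at ωB97M-V/def2-TZVP//B3LYP-D3(BJ)/def2-SVP in the gas phase. A change of standard state leaves a barrier of 29.8 kcal/mol in free energy (low modes after Grimme, 1 M) above the separated molecules at ωB97M-V/def2-TZVP//B3LYP-D3(BJ)/def2-SVP in the gas phase.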